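`CC(=O)[N-:4][N+:7](C)=[CH2:1].Br[C:6]#[CH:9]`

An acetyl group on N4, a methyl group on N7, a bromine on C6 and a hydrogen on C9: those are the neighbours of the reacting atoms in `CC(=O)[N-:4][N+:7](C)=[CH2:1].Br[C:6]#[CH:9]>>CC(=O)[N:4]1[N:7](C)[CH2:1][CH:9]=[C:6]1Br`. C1 carries two hydrogens and no other group. One molecule is an open chain with separated formal charges: N4, formally negative, is bonded to N7, formally positive, and N7 is double-bonded to the methylene carbon C1. The other molecule is bromoacetylene, two carbons joined by a triple bond, with the bromine at one end and the hydrogen at the other. Two new bonds form: C1-C9 joins the methylene end of the chain to the hydrogen-bearing carbon of the triple bond, and N4-C6 joins the acetylated nitrogen to the bromine-bearing carbon. In the same step, C1-N7 drops to a single bond and C9-C6 drops to a double bond. The product holds a new ring of five atoms and no formal charge. C6 now bears the bromine and N4, and C9 bears its hydrogen and C1.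

42 reactions that we have computed ourselves make up a card (a summary in numbers, counted over reactions of one class) of this reaction's class: each is, as drawn, a 1,3-dipolar cycloaddition of an azomethine imine to an alkyne; these reactions all pair an azomethine imine with a terminal alkyne; of each the card counts the path that bonds the substituted carbon of the alkyne to the nitrogen end of the dipole. At ωB97M-V/def2-TZVP//B3LYP-D3(BJ)/def2-SVP in the gas phase, all energies are electronic; a barrier counts from the separated molecules. The card's barriers have a median of 9.9 kcal/mol; eight of ten lie between 4.4 kcal/mol and 13.3 kcal/mol. On its own members, one left out at a time, the card's estimate errs by 2.7 kcal/mol on the mean and stays within two kcal/mol for 43% of them. Left out in its turn, this reaction is given 9.9 kcal/mol. 13.4 kcal/mol is the barrier from this reaction's own calculation. This reaction's barrier falls at the upper edge of the span of eight of ten of the card's barriers, within 0.1 kcal/mol of that end. The estimate is 3.5 kcal/mol too low; this miss is larger than the card's mean error, 2.7 kcal/mol. At the saddle point, C1-C9 spans 2.05 Å to 2.28 Å over the card's middle eight tenths, is estimated at 2.15 Å and calculated at 2.25 Å; N4-C6 spans 2.39 Å to 2.62 Å over the card's middle eight tenths, is estimated at 2.50 Å and calculated at 2.44 Å.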